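`Br/[CH:6]=[CH:3]/[CH:1]=[CH2:4].CN(C)C(=O)[CH:9]=[CH2:8]`

Let us start with the bonds. C4-C9 forms and C6-C8 forms; those are the two new bonds between the molecules. Within the diene `Br/[CH:6]=[CH:3]/[CH:1]=[CH2:4]`, C4-C1 drops to a single bond, C3-C6 drops to a single bond, and C1-C3 rises to a double bond. In the partner `CN(C)C(=O)[CH:9]=[CH2:8]`, C9-C8 drops to a single bond. The bromine stands on C6 and the dimethylamide group on C9, and in the product `CN(C)C(=O)[C@H:9]1[CH2:4][CH:1]=[CH:3][C@H:6](Br)[CH2:8]1` both carbons are stereocentres of a cyclohexene. At the saddle point the reacting atoms form a ring of six atoms, the diene is s-cis, and the approach is exo.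

Now we want an energy for this, and we have to say what we are counting. For everything that we write on the board, the level is B3LYP-D3(BJ)/def2-SVP in the gas phase and the energies are given in electronic energy, unless something else is named; a barrier is counted from the separated molecules. How high is the saddle point, and where does the product lie? On its own geometries the calculation gives a barrier in electronic energy above the separated molecules at B3LYP-D3(BJ)/def2-SVP in the gas phase that comes to 9.6 kcal/mol. For the product side we write a reaction energy in electronic energy between the separate, relaxed molecules of the two sides at B3LYP-D3(BJ)/def2-SVP in the gas phase that comes to -51.5 kcal/mol.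

From here on we leave all the structures as they were optimised and only take new energies on them. How far does the number differ from one name on the board to the next? We keep the name of the functional and its correction and change the basis set: set against B3LYP-D3(BJ)/def2-SVP, B3LYP-D3(BJ)/6-31G(d)//B3LYP-D3(BJ)/def2-SVP moves the barrier, counted from the separated molecules, by 0.6 kcal/mol, which counts as about the same, both in electronic energy in the gas phase. The reaction energy here is a reaction energy in electronic energy between the separate, relaxed molecules of the two sides at B3LYP-D3(BJ)/6-31G(d)//B3LYP-D3(BJ)/def2-SVP in the gas phase that comes to -52.0 kcal/mol.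

Next on the board is the level of the same family that carries no correction term in its name. What does the saddle point cost there? We find a barrier in electronic energy above the separated molecules at B3LYP/6-31G(d)//B3LYP-D3(BJ)/def2-SVP in the gas phase that comes to 19.8 kcal/mol. As for the shift, set against B3LYP-D3(BJ)/def2-SVP, B3LYP/6-31G(d)//B3LYP-D3(BJ)/def2-SVP raises the barrier, counted from the separated molecules, by 10.2 kcal/mol, both in electronic energy in the gas phase. Beside it we note a reaction energy in electronic energy between the separate, relaxed molecules of the two sides at B3LYP/6-31G(d)//B3LYP-D3(BJ)/def2-SVP in the gas phase that comes to -42.0 kcal/mol.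

Then we turn to another functional, with two basis sets in turn. With the one we have just used, set against B3LYP-D3(BJ)/def2-SVP, M06-2X/6-31G(d)//B3LYP-D3(BJ)/def2-SVP raises the barrier, counted from the separated molecules, by 2.0 kcal/mol, both in electronic energy in the gas phase. With the other, set against B3LYP-D3(BJ)/def2-SVP, M06-2X/def2-TZVP//B3LYP-D3(BJ)/def2-SVP raises the barrier, counted from the separated molecules, by 5.5 kcal/mol, both in electronic energy in the gas phase. The reaction energies of these two are a reaction energy in electronic energy between the separate, relaxed molecules of the two sides at M06-2X/6-31G(d)//B3LYP-D3(BJ)/def2-SVP in the gas phase that comes to -56.4 kcal/mol and a reaction energy in electronic energy between the separate, relaxed molecules of the two sides at M06-2X/def2-TZVP//B3LYP-D3(BJ)/def2-SVP in the gas phase that comes to -49.9 kcal/mol.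

One level remains, and it shares its basis set with the geometries. For it, set against B3LYP-D3(BJ)/def2-SVP, ωB97X-D/def2-SVP//B3LYP-D3(BJ)/def2-SVP raises the barrier, counted from the separated molecules, by 4.2 kcal/mol, both in electronic energy in the gas phase. Its product side is a reaction energy in electronic energy between the separate, relaxed molecules of the two sides at ωB97X-D/def2-SVP//B3LYP-D3(BJ)/def2-SVP in the gas phase that comes to -57.9 kcal/mol.

Let us write all the barriers in one line along the foot of the board: with the saddle point and the minima on both sides kept as optimised at B3LYP-D3(BJ)/def2-SVP, the barrier in electronic energy above the separated molecules in the gas phase comes to 9.6 kcal/mol at B3LYP-D3(BJ)/def2-SVP, 19.8 kcal/mol at B3LYP/6-31G(d), 9.0 kcal/mol at B3LYP-D3(BJ)/6-31G(d), 11.6 kcal/mol at M06-2X/6-31G(d), 15.1 kcal/mol at M06-2X/def2-TZVP and 13.9 kcal/mol at ωB97X-D/def2-SVP.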